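Look at what sits on the reacting atoms in this drawing: `C[CH:8]=[N+:1]=[N-:6].COC[C:5](C)=[CH2:3]>>COC[C@@:5]1(C)[C@@H:8](C)[N:1]=[N:6][CH2:3]1`. C8 carries a methyl group and one hydrogen and is joined to N1, with N6 at the end of the chain. On the other partner, C5 holds a methyl group and a methoxymethyl group, while C3 is a bare methylene end.

The step drawn here, read from left to right, is a 1,3-dipolar cycloaddition of a diazo compound to an alkene.

Which bonds change? Two bonds form, C8-C5 and N6-C3. C8-N1 drops to a single bond, and C5-C3 drops to a single bond. The ring of the product holds five atoms: C5, C8, N1, N6 and C3.

What should you make of those groups? The forecaster reasoned that neither group on C5 is a strong acceptor. The forecaster expected the methyl group on C8 to make the diazo partner a somewhat better nucleophile. The forecaster judged that making a quaternary C5 would cost energy in the transition state. The barrier would then stand above that of an electron-poor alkene and would stay within reach. The forecaster reasoned that the step trades a carbon-carbon pi bond and the cumulated diazo pi system for two new sigma bonds. The forecaster expected the step to release energy, and it expected the quaternary C5 and the lost stabilisation of the dipole to reduce that release.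

So how high is the climb? Energies are given in electronic energy at ωB97M-V/def2-TZVP//B3LYP-D3(BJ)/def2-SVP in the gas phase and a barrier is counted from the separated molecules, unless something else is named. For this saddle point the calculation gives a 17.3 kcal/mol barrier in electronic energy above the separated molecules at ωB97M-V/def2-TZVP//B3LYP-D3(BJ)/def2-SVP in the gas phase. The blind forecast of 22.0 kcal/mol for the barrier in electronic energy above the separated molecules at ωB97M-V/def2-TZVP//B3LYP-D3(BJ)/def2-SVP in the gas phase was 4.7 kcal/mol too high.

Now you can walk through the kinds of energy. Zero-point energy comes first, with a 19.0 kcal/mol barrier in electronic energy with zero-point energy above the separated molecules at ωB97M-V/def2-TZVP//B3LYP-D3(BJ)/def2-SVP in the gas phase. The barrier, counted from the separated molecules, rises by 1.7 kcal/mol when electronic energy with zero-point energy takes the place of electronic energy at B3LYP-D3(BJ)/def2-SVP in the gas phase. Enthalpy comes next, at an 18.1 kcal/mol barrier in enthalpy above the separated molecules at ωB97M-V/def2-TZVP//B3LYP-D3(BJ)/def2-SVP in the gas phase. The barrier, counted from the separated molecules, moves by 0.8 kcal/mol when enthalpy takes the place of electronic energy at B3LYP-D3(BJ)/def2-SVP in the gas phase: the two values count as about the same.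

The free energy of activation is the gap in Gibbs free energy between the saddle point and the separated molecules, at a chosen temperature and standard state. Here you meet a 32.3 kcal/mol barrier in free energy (harmonic, 1 atm) above the separated molecules at ωB97M-V/def2-TZVP//B3LYP-D3(BJ)/def2-SVP in the gas phase. The barrier, counted from the separated molecules, rises by 15.0 kcal/mol when free energy (harmonic, 1 atm) takes the place of electronic energy at B3LYP-D3(BJ)/def2-SVP in the gas phase. Treating the low modes after Grimme yields a 32.5 kcal/mol barrier in free energy (low modes after Grimme, 1 atm) above the separated molecules at ωB97M-V/def2-TZVP//B3LYP-D3(BJ)/def2-SVP in the gas phase. A change of standard state brings a 30.4 kcal/mol barrier in free energy (harmonic, 1 M) above the separated molecules at ωB97M-V/def2-TZVP//B3LYP-D3(BJ)/def2-SVP in the gas phase. Both changes at once bring a 30.6 kcal/mol barrier in free energy (low modes after Grimme, 1 M) above the separated molecules at ωB97M-V/def2-TZVP//B3LYP-D3(BJ)/def2-SVP in the gas phase.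

What happens when you change the method?

Keeping the structures of the saddle point and of the minima on both sides as B3LYP-D3(BJ)/def2-SVP gave them, the barrier in electronic energy above the separated molecules in the gas phase is 13.6 kcal/mol at B3LYP-D3(BJ)/def2-SVP, 20.4 kcal/mol at B3LYP/6-31G(d), 19.1 kcal/mol at ωB97X-D/def2-TZVP and 17.3 kcal/mol at ωB97M-V/def2-TZVP. Set against B3LYP-D3(BJ)/def2-SVP, B3LYP/6-31G(d)//B3LYP-D3(BJ)/def2-SVP raises the barrier, counted from the separated molecules, by 6.8 kcal/mol; both barriers are in electronic energy in the gas phase. Set against B3LYP-D3(BJ)/def2-SVP, ωB97X-D/def2-TZVP//B3LYP-D3(BJ)/def2-SVP raises the barrier, counted from the separated molecules, by 5.5 kcal/mol; both barriers are in electronic energy in the gas phase.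

And where does the step lead? The path ends on a -33.9 kcal/mol reaction energy in electronic energy between the minima at the two ends of the path at ωB97M-V/def2-TZVP//B3LYP-D3(BJ)/def2-SVP in the gas phase. The same path shows a -26.4 kcal/mol reaction energy in electronic energy between the minima at the two ends of the path at B3LYP-D3(BJ)/def2-SVP in the gas phase. The separate molecules give a -40.2 kcal/mol reaction energy in electronic energy between the separate, relaxed molecules of the two sides at ωB97M-V/def2-TZVP//B3LYP-D3(BJ)/def2-SVP in the gas phase. The blind forecast of -36.0 kcal/mol for the reaction energy in electronic energy between the separate, relaxed molecules of the two sides at ωB97M-V/def2-TZVP//B3LYP-D3(BJ)/def2-SVP in the gas phase was 4.2 kcal/mol too high.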